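Which bonds have to be made and broken in `COC[C-:9]([N+:6](C)=[CH2:2])[CH:10]=[C:5](C)[CH3:1]>>COC/[C:9]([N:6](C)[CH3:2])=[CH:10]/[C:5](C)=[CH2:1]`, and what stands on each side of the arrow?

H1-C2 has to form, and H1-C1 has to break. The step drawn here, read from left to right, is a [1,6] shift of hydrogen from a methyl group, cis to the dipole on the far carbon of the vinyl group, to the methylene end of a vinyl azomethine ylide, giving an N-methyl-1-aminodiene.

The left side is one molecule, neutral overall, with two formal charges: plus on N6 and minus on C9. C2 is a methylene carbon with two hydrogens, joined by a double bond to N6. C1 is a methyl carbon on C5, and H1 is one of its three hydrogens. C5 carries a second methyl group, N6 carries a methyl group, and C9 carries a methoxymethyl group.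

The right side is also one molecule, and it has no formal charges. With H1 attached, C2 is a methyl group on a neutral N6, and C1, with two hydrogens, is the methylene end of the diene. N6-C2 drops to a single bond. C5-C10 drops to a single bond. C10-C9 rises to a double bond, and C1-C5 rises to a double bond. The four carbons C1, C5, C10 and C9 now form the diene, with its double bonds at the two ends of that chain. Across C10-C9 the product is drawn with C5 trans to the methoxymethyl group, so C5 is cis to N6.

Everything here is at B3LYP-D3(BJ)/def2-SVP in the gas phase, the geometries and harmonic frequencies too; in this class one molecule becomes another; both reaction energies are differences between the reactant and the product, each at its lowest located minimum, product side less reactant side. In electronic energy the reaction energy is -18.6 kcal/mol, with zero-point energy -18.1 kcal/mol: this step's correction comes to +0.5 kcal/mol. Every vibration keeps some energy even at absolute zero, its zero-point energy, and the correction is the change of that energy; no molecule is gained or lost here, so the correction reflects stiffer or softer vibrations, not more or fewer of them. Class aside, over 17,607 computed steps in which one molecule becomes another, none larger than 26 non-hydrogen atoms, the corrections have their median at 0.0 kcal/mol; -0.9 kcal/mol to +1.9 kcal/mol holds four in five; where no class is known, the rule by the count of molecules adds nothing to the electronic reaction energy; keep a margin of 1.9 kcal/mol. Narrowed to this class (127 counted steps) the median correction is +1.0 kcal/mol and four in five fall between +0.6 kcal/mol and +1.6 kcal/mol; this step lies under that range. With the class known, add 1.0 kcal/mol to a further step's electronic reaction energy to get the one with zero-point energy, with a margin of 0.6 kcal/mol, that range's farthest reach from its median, which covers at least four in five of the counted steps; both margins are on the correction between the two kinds of energy, neither on the level's own error; this class's margin exceeds half of its median correction (0.6 kcal/mol against 1.0 kcal/mol): four in five counted steps are corrected the same way, by anything from +0.6 kcal/mol to +1.6 kcal/mol, so the class's rule gives the sign rather than the amount. Worked on this step, the rule by the count of molecules keeps -18.6 kcal/mol; the calculation has -18.1 kcal/mol; the two lie 0.5 kcal/mol apart, inside the count's margin of 1.9 kcal/mol. By the class's median, -18.6 kcal/mol plus 1.0 kcal/mol, the estimate for this step is -17.6 kcal/mol: a gap of 0.5 kcal/mol to the computed -18.1 kcal/mol, inside the class's margin of 0.6 kcal/mol; on this step neither rule is the closer; since the class's margin is the longer side of the class's range, a step beyond the end nearer the median can still lie inside that margin.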